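`[CH:1]#[N+:8][S-:2].FC(F)(F)[N:3]=[CH2:7]`

Question: what stands on each side of this step, and which bonds differ between the two sides? On the imine, N3 carries a trifluoromethyl group and is double-bonded to C7, a methylene end with two hydrogens. In the nitrile sulfide, C1 bears one hydrogen and a triple bond to N8, which holds the formal positive charge, while S2, bonded to N8, holds the formal negative charge. The reaction as drawn is `[CH:1]#[N+:8][S-:2].FC(F)(F)[N:3]=[CH2:7]>>FC(F)(F)[N:3]1[CH:1]=[N:8][S:2][CH2:7]1`. The step drawn here, read from left to right, is a 1,3-dipolar cycloaddition of a nitrile sulfide to an imine. The product is an uncharged five-membered ring of two carbons, two nitrogens and one sulfur, running N3, C1, N8, S2, C7, with the trifluoromethyl group on N3. C1-N3 forms, and S2-C7 forms. C1-N8 drops to a double bond. N3-C7 drops to a single bond. None of the drawn bonds breaks.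

The energies are electronic, in the gas phase; the geometries come from B3LYP-D3(BJ)/def2-SVP and stay the same at both levels; by reaction energy is meant the difference between the separate, relaxed molecules of the two sides. At B3LYP-D3(BJ)/def2-SVP this step's reaction energy is -45.9 kcal/mol; at B3LYP-D3(BJ)/def2-TZVP it is -42.1 kcal/mol: a shift of +3.8 kcal/mol. Over 69 counted steps of this class, the median shift is +5.1 kcal/mol, with eight of ten between +3.6 kcal/mol and +6.6 kcal/mol; this step, one of those counted, lies inside that span. Given a further step of the class, the reaction energy at B3LYP-D3(BJ)/def2-TZVP is estimated as the one at B3LYP-D3(BJ)/def2-SVP plus 5.1 kcal/mol, allowing 1.5 kcal/mol, as far as that span reaches from the median; it is the shift's spread that the margin measures: how near either level comes to the true value is another matter. On this step: -45.9 kcal/mol plus 5.1 kcal/mol gives -40.8 kcal/mol; the calculation at B3LYP-D3(BJ)/def2-TZVP has -42.1 kcal/mol, a gap of 1.3 kcal/mol, inside the margin.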